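`COC(=O)C[N+:1](=[CH2:2])[CH-:8]/[C:10](C)=[C:4](/C)[CH3:6]`

H6-C2 has to form and H6-C6 has to break in `COC(=O)C[N+:1](=[CH2:2])[CH-:8]/[C:10](C)=[C:4](/C)[CH3:6]>>COC(=O)C[N:1]([CH3:2])/[CH:8]=[C:10](/C)[C:4](C)=[CH2:6]`. That is all the drawn sigma change there is. I read the rest off the two sides. In the reactant, N1 carries the formal plus charge and C8 the formal minus. The product has neither charge. So the electrons have to be passed along the chain. The chain from C6 to C2 runs through C4, C10, C8 and N1. C6-C4 rises to a double bond. C4-C10 drops to a single bond. C10-C8 rises to a double bond. N1-C2 drops to a single bond. C2 ends up as a methyl group on N1, beside the ester arm, which stands by unchanged.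

As drawn, from left to right, this step is a [1,6] shift of hydrogen from a methyl group, cis to the dipole on the far carbon of the vinyl group, to the methylene end of a vinyl azomethine ylide, giving an N-methyl-1-aminodiene.

I take the saddle point and the minima on both sides as optimised at B3LYP-D3(BJ)/def2-SVP. Every other level is a single point on those geometries. So I have two questions. How high is the barrier for carrying H6 across? How far does that number differ from level to level?

Unless the sentence names something else, read every energy as electronic energy at B3LYP-D3(BJ)/def2-SVP in the gas phase and every barrier as measured from the reactant at its lowest located minimum. I start at the level of the geometries, where the step has a barrier that comes to 3.1 kcal/mol above the reactant at its lowest located minimum, in electronic energy at B3LYP-D3(BJ)/def2-SVP in the gas phase. Next I change the basis set, and single points on those geometries give a barrier that comes to 3.1 kcal/mol above the reactant at its lowest located minimum, in electronic energy at B3LYP-D3(BJ)/6-31G(d)//B3LYP-D3(BJ)/def2-SVP in the gas phase. Then I go back to the basis set I began with and change to a second functional, and single points on the same geometries give a barrier that comes to 3.4 kcal/mol above the reactant at its lowest located minimum, in electronic energy at ωB97X-D/def2-SVP//B3LYP-D3(BJ)/def2-SVP in the gas phase.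

Now the far end of the path, where the neutral diene stands against the ylide. The geometries' own level has a reaction energy that comes to -25.2 kcal/mol between the reactant and the product, each at its lowest located minimum, in electronic energy at B3LYP-D3(BJ)/def2-SVP in the gas phase. Single points on those geometries with the second basis set have a reaction energy that comes to -26.7 kcal/mol between the reactant and the product, each at its lowest located minimum, in electronic energy at B3LYP-D3(BJ)/6-31G(d)//B3LYP-D3(BJ)/def2-SVP in the gas phase. Single points on those geometries with the second functional have a reaction energy that comes to -28.9 kcal/mol between the reactant and the product, each at its lowest located minimum, in electronic energy at ωB97X-D/def2-SVP//B3LYP-D3(BJ)/def2-SVP in the gas phase.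

Back to the barrier, and I set each level against the geometries' own, in the same order. From B3LYP-D3(BJ)/def2-SVP to B3LYP-D3(BJ)/6-31G(d)//B3LYP-D3(BJ)/def2-SVP the barrier, counted from the reactant at its lowest located minimum, moves by 0.0 kcal/mol: the two values count as about the same; both barriers are in electronic energy in the gas phase. From B3LYP-D3(BJ)/def2-SVP to ωB97X-D/def2-SVP//B3LYP-D3(BJ)/def2-SVP the barrier, counted from the reactant at its lowest located minimum, moves by 0.3 kcal/mol: the two values count as about the same; both barriers are in electronic energy in the gas phase.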